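Let us put the structures on the board and begin where the forecaster began. The forecaster thought of a three-membered ring being opened while a carbon group shifts from one ring carbon to its neighbour. Here is the reactant, `[H]/N=[C:6]1\[NH:8][C:9]1(CC)[CH2:1]N`, and here is the product, `[H]/N=[C:6]([CH2:1]N)/[C:9](CC)=[N:8]/[H]`.

What can we read off the drawing ourselves? The ring holds C6, N8 and C9. C6 carries an imine nitrogen outside the ring. C9 carries an ethyl group and the aminomethyl carbon C1. Between the two drawings C1-C6 forms, C1-C9 breaks and C6-N8 breaks, and C9-N8 rises to a double bond. The product is an open chain with two imine groups on neighbouring carbons. The reacting atoms C1, C6, N8 and C9 make a ring of four atoms at the saddle point.

Now the forecaster's reasoning on the barrier. The forecaster reasoned that a plain alkyl carbon should migrate less willingly than a group with a pi system of its own. It mistakenly thought that the amino group on C1 would give the bridging carbon only an inductive help, when in fact that nitrogen withdraws inductively and can donate its lone pair to C1. The forecaster argued that a thermal shift of an alkyl group in a neutral closed-shell molecule should be costly, even with the ring opening alongside it.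

On geometry, the forecaster pictured C1 bridging the two ring carbons almost symmetrically at the transition state. It reasoned that C1 and C6 would be close from the beginning, since only the width of the small ring separates them. The forecaster pictured the C6-N8 bond as stretched beyond a single bond but not severed.

On the position of the transition state, the forecaster expected a release of energy in the step. It reasoned that reorganising three bonds at once should nevertheless keep the transition state in the middle.

The saddle point and the energies are the RGD1 data set's: electronic energies at B3LYP-D3/TZVP in the gas phase, each side as the set optimised it. The set assigned the saddle point to this reaction with a trained classifier and reports no path followed from it at a DFT level. Bond orders (Wiberg, IAO basis) and IAO charges are ours, at B3LYP-D3(BJ)/def2-SVP on the set's geometries.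

We look at the geometry at the saddle point, where the calculation gives lengths of 2.40 Å for C1-C6 and 2.04 Å for C1-C9 and 2.36 Å for C6-N8 at the transition state. On the bridging carbon and its two partners: C1-C9 at the transition state, 2.04 Å, is shorter than C1-C6, 2.40 Å. The bridge is less symmetrical than the forecaster pictured. The bond orders come next, and the calculation gives C1-C6 with a bond order of 0.22 at the transition state and C9-N8 with a bond order of 1.52. For the two breaking bonds, the bond order of C1-C9 at the transition state, 0.41, is larger than that of C6-N8, 0.19.

How far has each bond come? On the shares of change: C1-C6 has made 22% of its change in bond order at the transition state, and C1-C9 has made 58% of its change in bond order. For the ring bond, C6-N8 has made 84% of its change in bond order. On average the three forming and breaking bonds stand at 55% of their change in bond order.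

The charges on the four reacting atoms are worth writing beside the picture. The calculation gives -0.18 e on C1 and -0.64 e on N8. The two ring carbons carry 0.15 e on C9 and 0.16 e on C6.

Now the energies. The calculation gives a barrier above the reactant that comes to 52.8 kcal/mol. For the step as a whole it gives a reaction energy of -23.2 kcal/mol. For the way back it gives a 76.0 kcal/mol reverse barrier above the product.

We go through the items one at a time. On the forming bond: the blind forecast of 2.05 Å for C1-C6 at the transition state is 0.35 Å shorter than the calculated value. On the ring bond that breaks: the forecast of 2.00 Å for C6-N8 is 0.36 Å shorter than the calculated value. On the position of the transition state: the blind forecast that the transition state would be central holds: this is a central transition state. On the height of the barrier: the blind forecast of 37.0 kcal/mol for the barrier lies 15.8 kcal/mol under the calculated value.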